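`C[S:2]Cc1ccccc1F.C[CH2:8][Cl:6]`

I start with the sulfur, S2. It carries a methyl group and a methylene group, and that methylene joins it to a six-membered benzene ring. The ring carbon next to the one bearing the methylene carries a fluorine. That molecule is `C[S:2]Cc1ccccc1F`. Now the other molecule, `C[CH2:8][Cl:6]`. C8 is a methylene carbon. It carries a methyl group, two hydrogens and the chlorine Cl6. That is all of it: two carbons and one chlorine.

The step as drawn is `C[S:2]Cc1ccccc1F.C[CH2:8][Cl:6]>>C[S@@+:2](Cc1ccccc1F)[CH2:8]C.[Cl-:6]`. The step drawn here, read from left to right, is a bimolecular alkylation of a sulfide by an alkyl halide to a sulfonium salt.

I read the right side now. S2 holds three carbons: the methyl carbon, the methylene leading to the ring, and C8. S2 carries a positive formal charge. Cl6 stands alone as chloride, with a negative formal charge. So two neutral molecules give a pair of ions. I count the changes. S2-C8 is the one new bond. C8-Cl6 is the one bond that breaks. C8 is the atom shared by both. Its methyl group and its two hydrogens stay on it. The two carbon bonds that S2 already has stand outside the changes. The carbon-fluorine bond stays as drawn. The ring stays as drawn on both sides.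

Two things remain open, and I take them one at a time: where the transition state stands, and how high. I fix my terms now, ahead of any number. What follows is electronic energy at B3LYP-D3(BJ)/ma-def2-SVP (with p functions on hydrogen) in a conductor-like polarizable continuum model of acetonitrile wherever nothing else is named, with each barrier counted from the complex of the two partners; the geometries were optimised in that medium too. Charges are IAO charges and bond orders are Wiberg bond orders in the IAO basis. The path runs in one stage.

Where does the transition state lie? The transition state comes at 48% of the stretch of the path in which the bonds change. At that point I read S2-C8 and C8-Cl6: at 48% of the stretch of the path in which the bonds change the electronic energy at B3LYP-D3(BJ)/ma-def2-SVP (with p functions on hydrogen) in a conductor-like polarizable continuum model of acetonitrile is 18.7 kcal/mol above the complex of the two partners, with S2-C8 at 2.52 Å (bond order 0.38), C8-Cl6 at 2.45 Å (0.40). Judged by how far the bond changes have come, the transition state is central.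

How high is that transition state? The calculation gives a barrier in electronic energy above the complex of the two partners at B3LYP-D3(BJ)/ma-def2-SVP (with p functions on hydrogen) in a conductor-like polarizable continuum model of acetonitrile that comes to 18.7 kcal/mol. Right beside it I set a barrier in electronic energy above the complex of the two partners at ωB97M-V/def2-TZVP//B3LYP-D3(BJ)/ma-def2-SVP (with p functions on hydrogen) in a conductor-like polarizable continuum model of acetonitrile that comes to 26.5 kcal/mol.

I move on along the path. I read S2-C8 and C8-Cl6 once more: at 95% of the stretch of the path in which the bonds change the electronic energy at B3LYP-D3(BJ)/ma-def2-SVP (with p functions on hydrogen) in a conductor-like polarizable continuum model of acetonitrile is 5.3 kcal/mol above the complex of the two partners, with S2-C8 at 2.02 Å (bond order 0.86), C8-Cl6 at 2.91 Å (0.05). The point at 95% of that stretch is not the path's end: its energy stands 11.0 kcal/mol above the minimum at the product end of the path. The whole step has a -5.7 kcal/mol reaction energy in electronic energy between the minima at the two ends of the path at B3LYP-D3(BJ)/ma-def2-SVP (with p functions on hydrogen) in a conductor-like polarizable continuum model of acetonitrile.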